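The case under discussion is `CO[C:4]1=[C:1](C)[CH2:2][C:8](=O)[O:7][CH2:9]1>>CO[C:4]([C:1](C)=[CH2:2])=[CH2:9].O=[C:8]=[O:7]`. As drawn, from left to right, this step is a retro-hetero-Diels-Alder loss of carbon dioxide from a 3,6-dihydro-2-pyranone to a diene. In the reactant a methoxy group sits on C4 and a methyl group on C1, and neither carbon bears a hydrogen. These two carbons share the one carbon-carbon double bond of the reactant. Beside them stand two methylene carbons, C2 bonded to C1 and C9 bonded to C4. C2 is also bonded to the carbonyl carbon C8, C9 to the ring oxygen O7, and C8 to O7. The ring as drawn has six members, five carbons and one oxygen. No species on either side bears a formal charge. Two bonds break, C2-C8 and C9-O7. C2-C1 rises to a double bond, as does C4-C9, and C1-C4 drops to a single bond. O7-C8 rises to a double bond, and C8 leaves with its two oxygens as carbon dioxide. The diene that remains is the four-carbon chain C2, C1, C4, C9, with a methylene carbon at each end. Barriers are told in electronic energy, at B3LYP-D3(BJ)/def2-SVP; nothing was optimised in a solvent model: the gas-phase geometries are kept, and the energy in such a model is computed on them as they are; the zero of every barrier is the reactant at its lowest located minimum. This step's barrier stands at 33.9 kcal/mol in a conductor-like polarizable continuum model of acetonitrile and at 34.5 kcal/mol in the SMD (solvation model based on density) continuum model of acetonitrile; the shift with the change of model is +0.6 kcal/mol. With 493 steps of this class counted, the shift of the barrier has +0.7 kcal/mol as its median and +0.3 kcal/mol to +1.1 kcal/mol as the span of eight in ten; this step belongs to those counted and lies within that span. For a further step that belongs to this class, the barrier in the SMD model of acetonitrile is estimated as the one in the conductor-like model of acetonitrile plus 0.7 kcal/mol, plus or minus 0.4 kcal/mol (so far does the span reach from its median); what the margin covers is the shift's spread among the counted steps, not a model's error; the margin of this class is larger than half of its median shift (0.4 kcal/mol against 0.7 kcal/mol): in eight of ten counted steps the barrier shifts the same way, by +0.3 kcal/mol at one end and +1.1 kcal/mol at the other. Worked through for this step, 33.9 kcal/mol plus 0.7 kcal/mol equals 34.6 kcal/mol; in the SMD model of acetonitrile the calculation finds 34.5 kcal/mol; the gap, 0.1 kcal/mol, lies inside the margin; had nothing been added, 0.6 kcal/mol would lie between the two.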